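`C[Si](C)(C)/[CH:8]=[CH:1]\[O:9][CH2:5]/[CH:6]=[CH:7]/C`

C8-C7 and O9-C5 are the two bonds to be made and broken in this reaction: `C[Si](C)(C)/[CH:8]=[CH:1]\[O:9][CH2:5]/[CH:6]=[CH:7]/C>>C[Si](C)(C)[C@H:8]([C@H:7](C)[CH:6]=[CH2:5])[CH:1]=[O:9]`. C8-C7 forms, a new carbon-carbon bond between the two ends of a six-atom chain. O9-C5 breaks, and with it goes the carbon-oxygen bond that ties the allylic part to oxygen.

The step drawn here, read from left to right, is a Claisen-type [3,3]-sigmatropic rearrangement of an allyl vinyl or allyl aryl ether, sulfide or amine.

What is the reactant? It is an open-chain ether. O9 stands between two carbon units. On one side lies a vinyl unit, C1 and C8, joined by a double bond. On the other side lies an allyl unit, with C5 bonded to oxygen and a double bond between C6 and C7. Reading along the chain gives C8, C1, O9, C5, C6, C7.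

What does each reacting atom carry? C8 bears a trimethylsilyl group and one hydrogen. C1 bears one hydrogen and is bonded to O9. C5 is a methylene carbon. C6 bears one hydrogen. C7 bears a methyl group and one hydrogen. The two atoms that meet in the new bond are therefore both substituted: silicon sits on C8, and a methyl group sits on C7.

What happens to the remaining bonds of the chain? C1-O9 rises to a double bond and C5-C6 rises to a double bond, while C8-C1 drops to a single bond and C6-C7 drops to a single bond. The two double bonds of the reactant have thus moved along the chain, each to a new place.

What is the product? It is an open-chain aldehyde, with C1 and O9 as its carbonyl group. C8 now stands next to that carbonyl carbon and holds the trimethylsilyl group, one hydrogen and C7. C7 holds the methyl group, one hydrogen and a vinyl group made of C6 and C5, which ends in a terminal methylene. C8 and C7 are both stereocentres as drawn.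

What connects the two structures? The path from reactant to product passes through a saddle point at which C8, C1, O9, C5, C6 and C7 form a ring of six atoms, in a chair shape.

Energies are electronic, at B3LYP-D3(BJ)/def2-SVP in the gas phase, counted from the minimum at the reactant end of the path; how far a bond has come means the share made of its change in Wiberg bond order between the path's two ends. This step's barrier is 28.0 kcal/mol and its reaction energy -12.4 kcal/mol. The saddle point in numbers: C8-C7 2.45 Å (bond order 0.28) and O9-C5 1.99 Å (bond order 0.38).

There the two forming and breaking bonds have come 44% of their way on the mean; in its class, 2,117 steps computed alike, the median is 44% and eight of ten lie between 37% and 54%: this step lies inside that span. Of these steps the half with a reaction energy of -16.3 kcal/mol or under has its saddle points at a median of 41%, the other half at 46%: in this class the bonds have come less far at the saddle points of the more downhill steps; this step is of the less downhill half. Three classes computed alike, in the order of their median reaction energies, each with that median and with the median of how far the bonds have come at its saddle points: a 1,3-dipolar cycloaddition of a nitrile imine to an alkene, 273 steps: -56.0 kcal/mol, 23%; this step's class, 2,117 steps: -16.3 kcal/mol, 44%; an electrocyclic ring opening of a cyclobutenone to a vinylketene, 632 steps: -1.5 kcal/mol, 59%. On a next step of this step's class allow for 10 points to either side of the class's median: eight of ten or more of its steps lie within that; less far the more downhill that next step is.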